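`C/[N:6]=[N+:3](\C)[N-:8]c1c(F)c(F)c(F)c(F)c1F.Cl[C:2]#[CH:9]`

What happens to the barrier and to the transition state when the group on N8 of a three-nitrogen chain is changed from pentafluorophenyl to 3,5-difluorophenyl? The two reactants are `C/[N:6]=[N+:3](\C)[N-:8]c1c(F)c(F)c(F)c(F)c1F` and `C/[N:6]=[N+:3](\C)[N-:8]c1cc(F)cc(F)c1`, and each meets the same partner, `Cl[C:2]#[CH:9]`. In both chains N6 and N3 each carry a methyl group, N3 has the formal positive charge, and N8 has the formal negative charge and the aryl ring. Two bonds form, N6-C9 and N8-C2, and the chain closes with C2 and C9 to a five-membered ring, with the chlorine on C2. The pentafluorophenyl ring carries five fluorine atoms and the 3,5-difluorophenyl ring carries two. The changed group sits directly on N8, an atom that gains a bond. N6, the other atom that gains a bond, stands two bonds away from N8, across N3.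

Does the barrier respond to this change? What happens at N8-C2, the bond on the substituted atom? Does N6-C9, at the other end of the chain, respond as well? And where does the step end in each member?

The answer starts with the energies. The level is ωB97M-V/def2-TZVP//B3LYP-D3(BJ)/def2-SVP in the gas phase and the energies are given in electronic energy, unless something else is named; a barrier is counted from the separated molecules. On the barrier, the calculation finds that going from the pentafluorophenyl member to the 3,5-difluorophenyl member lowers the barrier in electronic energy above the separated molecules at ωB97M-V/def2-TZVP//B3LYP-D3(BJ)/def2-SVP in the gas phase by 3.6 kcal/mol, from 19.3 kcal/mol to 15.7 kcal/mol. The method that supplied the geometries gives a second pair of barriers: the barrier in electronic energy above the separated molecules at B3LYP-D3(BJ)/def2-SVP in the gas phase for the pentafluorophenyl member, 12.5 kcal/mol, and that for the 3,5-difluorophenyl member, 11.6 kcal/mol, are about the same.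

Now the two transition states, each with a ring of five reacting atoms. Start with the bond on the substituted atom: in the optimised structures, N8-C2 at the transition state of the pentafluorophenyl member, 2.48 Å, is longer than that bond at the transition state of the 3,5-difluorophenyl member, 2.32 Å. At the other end of the chain stands the other new bond, and N6-C9 at the transition state of the 3,5-difluorophenyl member, 2.04 Å, is longer than that bond at the transition state of the pentafluorophenyl member, 1.98 Å. Each member also has its own pair of distances to compare: N6-C9 at the transition state of the pentafluorophenyl member, 1.98 Å, is shorter than N8-C2, 2.48 Å, and N6-C9 at the transition state of the 3,5-difluorophenyl member, 2.04 Å, is shorter than N8-C2, 2.32 Å.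

Bond orders offer another view of the same two structures. The bond orders are of Wiberg's kind, in the IAO basis, at B3LYP-D3(BJ)/def2-SVP. How far has each new bond come by the transition state? The two members are about the same in the share of its change in bond order that N6-C9 has made and the share of its change in bond order that N8-C2 has made, all at the transition state. On the position along the path, the transition state is early in both members. For the finished ring, the reaction energy in electronic energy between the separate, relaxed molecules of the two sides at ωB97M-V/def2-TZVP//B3LYP-D3(BJ)/def2-SVP in the gas phase for the 3,5-difluorophenyl member, -60.8 kcal/mol, is lower than that for the pentafluorophenyl member, -58.0 kcal/mol.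

Does the N6-C9 distance at the transition state go along with the barrier in this pair?

In this pair the lower barrier in electronic energy above the separated molecules at ωB97M-V/def2-TZVP//B3LYP-D3(BJ)/def2-SVP in the gas phase goes with the longer N6-C9 distance at the transition state.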